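`CCC[C:1](=[C:4]=[O:8])[C:5](C)=[O:10].[CH:3]#[CH:6]>>CCC[c:1]1[c:4](=[O:8])[cH:6][cH:3][o:10][c:5]1C`

`CC(=O)OC[C:1](=[C:4]=[O:8])[C:5](C)=[O:10].[CH:3]#[CH:6]>>CC(=O)OC[c:1]1[c:4](=[O:8])[cH:6][cH:3][o:10][c:5]1C`

The pair shown is made of two reactions of a single class: from left to right as drawn, a [4+2] cycloaddition of an alpha-oxoketene with an alkyne to a 4H-pyran-4-one each time.

One group is swapped and that is all: the propyl member has a propyl chain on C1, and the acetoxymethyl member has a methylene carbon on C1 that carries the oxygen of an acetate ester. Left-hand side, each time: two separate molecules. One is the alpha-oxoketene, with the ketene unit C1, C4, O8 and with the ketone carbon C5, double-bonded to O10, attached to C1. The other is the alkyne, C3 and C6. Right-hand side, each time: one molecule, with a ring of six atoms, one of them oxygen. For both members, the ring runs O10, C3, C6, C4, C1, C5. Two bonds form, O10-C3 and C4-C6, and no bond breaks outright. C1-C4 drops to a single bond. O10-C5 drops to a single bond as well. C5-C1 rises to a double bond. C3-C6 goes from a triple bond to a double bond. Where the swapped group sits: directly on C1 on both sides, on an atom whose bonds change, and in the ring that atom lies between C4 and C5.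

Structures are not part of the comparison: reactants and products are the gas-phase ones in both media; two reaction energies within 1.0 kcal/mol of each other are too close to call; otherwise the more negative one is named as the lower; what is compared throughout is the electronic reaction energy at B3LYP-D3(BJ)/def2-SVP; right-hand side less left-hand side, taken between the separate, relaxed molecules of the two sides: that is either member's reaction energy.

For the reaction energy in the gas phase the calculation returns -65.8 kcal/mol for the propyl member and -64.5 kcal/mol for the acetoxymethyl member; the propyl member's reaction energy is the lower of the two, by 1.3 kcal/mol.

The propyl member has a reaction energy of -64.9 kcal/mol in a conductor-like polarizable continuum model of toluene, the acetoxymethyl member one of -63.7 kcal/mol: the propyl member is lower in reaction energy by 1.2 kcal/mol.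

Run the acetoxymethyl member's reaction forwards and the propyl member's backwards, on paper: the energy of that exchange is the acetoxymethyl member's reaction energy less the propyl member's.

The step from the gas phase to the conductor-like model of toluene changes the reaction energy of the propyl member by +0.9 kcal/mol and that of the acetoxymethyl member by +0.8 kcal/mol: the difference goes from +1.3 kcal/mol to +1.2 kcal/mol, a change of 0.1 kcal/mol.

For this class the count runs over 333 pairs, which draw on 229 reactions: signs aside, the median is 0.6 kcal/mol for a reaction energy's shift and 0.2 kcal/mol for a difference's change, and 0.5 kcal/mol bounds the change in eight pairs out of ten; for the 217 pairs that can be ranked in the gas phase, the ranking in the conductor-like model of toluene is the same in 207, reversed in none and too close to call in 10; that count includes this pair.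

Looking ahead to the next pair of this class, no correction is applied: the difference in the gas phase is taken over in the conductor-like model of toluene, and eight times out of ten that misses by 0.5 kcal/mol or less; in 207 of the 217 ranked pairs the lower member stays the same; one reaction energy alone shifts by 0.6 kcal/mol in the median, at least double the 0.2 kcal/mol of a difference; the 0.5 kcal/mol reflects how the differences scatter, not how accurate the continuum model is.

For this pair the rule is off by 0.1 kcal/mol, a miss within the 0.5 kcal/mol that covers eight pairs in ten; the ranking is the same both times: the propyl member lies lower in the gas phase and in the conductor-like model of toluene.

How often such an estimate holds was counted on some computed cases of the class; for further cases it may hold less often.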